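Look at what sits at the reacting atoms in `c1ccc([C:4]#[CH:3])nc1.C[S:6][OH:2]>>C[S@:6]([C:4](c1ccccn1)=[CH2:3])=[O:2]`: the alkyne carbon C4 carries a pyridine ring, joined through the ring carbon next to the nitrogen, while C3 at the other end carries a single hydrogen. On the sulfur S6 you find a methyl group and O2, and O2 carries H2. As drawn, from left to right, this step is a syn addition of a sulfenic acid to an alkyne over five centres, giving the vinyl sulfoxide. What are the molecules, then? On the left you have `[CH:3]#[C:4]c1ccccn1`, an alkyne with its pyridine ring, and `C[S:6][OH:2]`, the sulfenic acid; on the right stands one molecule, `[CH2:3]=[C:4](c1ccccn1)[S@@:6](C)=[O:2]`, the vinyl sulfoxide. Which bonds are new on the product side? Two bonds form, C3-H2 and C4-S6. And which is gone? O2-H2 breaks, and H2 passes from O2 to C3. The two new bonds sit on different alkyne carbons. C3-C4 is drawn triple on the left and double on the right. What do you see at those carbons now? C3 is a methylene end with two hydrogens, and C4 bears S6 and the pyridine ring. The sulfur is bound to the methyl group, C4 and O2, and its link to oxygen is drawn double on the right, with one definite configuration at sulfur.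

The geometries come from B3LYP-D3(BJ)/def2-SVP and stay the same at both levels; electronic energies in the gas phase are used throughout; a reaction energy is the difference between the separate, relaxed molecules of the two sides. At B3LYP/def2-SVP this step's reaction energy is -23.3 kcal/mol; at B3LYP-D3(BJ)/def2-SVP it is -31.0 kcal/mol, a shift of -7.7 kcal/mol. Within the class, over 289 counted steps, the median shift is -7.2 kcal/mol and eight of ten fall between -9.7 kcal/mol and -5.6 kcal/mol; this step, one of those counted, lies inside that span. For a further step of this class, take 7.2 kcal/mol off the value at B3LYP/def2-SVP, and the result estimates that step's reaction energy at B3LYP-D3(BJ)/def2-SVP, with a margin of 2.5 kcal/mol, that span's farthest reach from its median; the margin is on the shift between the two levels alone, not on how accurate either level is. On this step: -23.3 kcal/mol less 7.2 kcal/mol gives -30.5 kcal/mol; at B3LYP-D3(BJ)/def2-SVP the calculation gives -31.0 kcal/mol, a gap of 0.5 kcal/mol, inside the margin.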